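`C[CH:4]=[N+:5]=[N-:7].C[C:6]#[C:1]CO`

What happens to the barrier of this cycloaddition when the ethyl group on the alkyne carbon C1 is replaced by a hydroxymethyl group?

Let us begin with what the drawings show. The hydroxymethyl member runs as `C[CH:4]=[N+:5]=[N-:7].C[C:6]#[C:1]CO>>C[C@@H:4]1[N:5]=[N:7][C:6](C)=[C:1]1CO` and the ethyl member as `C[CH:4]=[N+:5]=[N-:7].CC[C:1]#[C:6]C>>CC[C:1]1=[C:6](C)[N:7]=[N:5][C@H:4]1C`. In both, the diazo compound is `C[CH:4]=[N+:5]=[N-:7]`, and its C4 bears a methyl group and a hydrogen. The alkyne carbon C6 bears a methyl group. The group that varies stands on C1, an atom that gains a bond. The two bonds that form are C4-C1 and N7-C6. Both groups are joined to C1 through a methylene carbon. That methylene bears a methyl group in the ethyl member and a hydroxyl group in the hydroxymethyl member.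

The forecaster reasoned that the carbon end of the dipole would attack C1 as the nucleophile. It thought the barrier would depend mainly on how well the alkyne accepted electron density at C1. The forecaster expected the ethyl group to make the alkyne a poorer acceptor. The forecaster argued that the oxygen of the hydroxymethyl group would pull inductively and make C1 more electrophilic. The hydroxyl hydrogen might also reach toward N5 and give a small stabilization that the ethyl member could not have. The forecaster expected a lower barrier for the hydroxymethyl member, with a small gap between the two.

For the energies from here on, unless something else is named, barriers are counted from the separated molecules and given in electronic energy, in the gas phase, at ωB97M-V/def2-TZVP//B3LYP-D3(BJ)/def2-SVP. On the order of the two members, the blind forecast that the hydroxymethyl member would have the lower barrier holds: the barrier in electronic energy above the separated molecules at ωB97M-V/def2-TZVP//B3LYP-D3(BJ)/def2-SVP in the gas phase for the hydroxymethyl member, 15.4 kcal/mol, is lower than that for the ethyl member, 17.3 kcal/mol. The blind forecast of 1.5 kcal/mol for the gap by which the hydroxymethyl member would lie below the other, both barriers taken in electronic energy above the separated molecules at ωB97M-V/def2-TZVP//B3LYP-D3(BJ)/def2-SVP in the gas phase, came out 0.4 kcal/mol too small, which counts as a hit. With the group on C1 replaced, the barrier in electronic energy above the separated molecules at ωB97M-V/def2-TZVP//B3LYP-D3(BJ)/def2-SVP in the gas phase of the hydroxymethyl member lies 1.9 kcal/mol below that of the ethyl member.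

Now look at the transition state of each member, where the reacting atoms form a ring of five atoms. By bond order is meant the Wiberg bond order in the IAO basis, at B3LYP-D3(BJ)/def2-SVP. The bond to ask about next is C4-C1, which ends on the atom carrying the varied group. Then comes N7-C6, which joins the other alkyne carbon to the terminal nitrogen. In the optimised structures, the two members are about the same in the C4-C1 distance, the N7-C6 distance, the share of its change in bond order that C4-C1 has made and the share of its change in bond order that N7-C6 has made, all at the transition state. Along the path, the transition state is early in both members.

The step ends in the ring drawn as `C[C:6]1=[C:1](CO)[C@H:4](C)[N:5]=[N:7]1`. There C4-N5 drops to a single bond, and C1-C6 drops from a triple to a double bond. For this end of the step, the reaction energy in electronic energy between the separate, relaxed molecules of the two sides at ωB97M-V/def2-TZVP//B3LYP-D3(BJ)/def2-SVP in the gas phase for the ethyl member, -58.2 kcal/mol, and that for the hydroxymethyl member, -58.9 kcal/mol, are about the same. Set beside the gap given above, the barrier in electronic energy above the separated molecules at B3LYP-D3(BJ)/def2-SVP in the gas phase for the hydroxymethyl member, 12.3 kcal/mol, is lower than that for the ethyl member, 14.1 kcal/mol.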